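Which goes sooner here, the carbon-carbon bond that has to form or the carbon-boron bond that has to break?

The step as drawn: `C[N+:8]([B-:9](F)(F)[CH2:5][C:1](c1ccoc1)=[CH2:2])=[CH2:3]>>C[N:8]([B:9](F)F)[CH2:3][CH2:2][C:1](c1ccoc1)=[CH2:5]`

The step drawn here, read from left to right, is a transfer of the allyl group from boron to the imine carbon within the adduct of an allylborane with an imine, over a ring of six, giving an aminoborane.

Start with the left side. B9 holds two fluorines and the methylene carbon C5, and it is tied to N8, which carries a methyl group and a double bond to the methylene end C3. Formally N8 is positive and B9 negative. C5 is joined to C1, which bears a furan ring and a double bond to the terminal methylene C2. Go along the chain from C2 through C1, C5, B9 and N8 to C3, and its two ends are the atoms that must join.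

On the right, C3 and C2 are linked, N8 holds the methyl group and boron, B9 keeps its two fluorines and has lost its carbon, and C1 keeps its furan ring. The formal charges are gone. C2-C3 forms and C5-B9 breaks. In the same step C1-C5 rises to a double bond, while C2-C1 and N8-C3 each drop to a single bond.

The drawing says nothing on how the work is shared among these bonds. How close do C2 and C3 get at the saddle point? How long is C5-B9 by then? Does charge pass between the two carbons that join? How high is the climb, and where does it end?

In the calculation, the reacting atoms at the transition state form a ring of six atoms, in a chair. The path begins with C5-B9 measuring 1.64 Å at the reactant end of the path and finishes with C2-C3 measuring 1.55 Å at the product end of the path. The saddle point has lengths of 2.11 Å for C2-C3 and 1.75 Å for C5-B9 at the transition state.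

Charges are IAO charges and bond orders are Wiberg bond orders in the IAO basis, at B3LYP-D3(BJ)/def2-SVP. On that yardstick, C2-C3 has made 41% of its change in bond order at the transition state, while C5-B9 has made 21% of its change in bond order. At the transition state, C5-B9 is less advanced than C2-C3. As for the sequence, along the path C2-C3 changes before C5-B9. The link between boron and nitrogen is drawn single on both sides, and the optimised structure has B9-N8 with a bond order of 0.82 at the transition state. On average the two forming and breaking bonds stand at 31% of their change in bond order, and this is an early transition state. Along the path the bonds change in one stage.

Now the charges on the two carbons that join. The starting structure has a charge of -0.34 e on C2 at the reactant end of the path and a charge of -0.05 e on C3. The saddle point has a charge of -0.31 e on C2 at the transition state and a charge of -0.09 e on C3.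

Next, the cost of the step. Energies are given in electronic energy at ωB97M-V/def2-TZVP//B3LYP-D3(BJ)/def2-SVP in the gas phase and a barrier is counted from the reactant at its lowest located minimum, unless something else is named. The calculation gives a 6.9 kcal/mol barrier at ωB97M-V/def2-TZVP//B3LYP-D3(BJ)/def2-SVP in the gas phase, in electronic energy, above the reactant at its lowest located minimum.

Does a solvent model shift that climb? Going from the gas phase to the SMD (solvation model based on density) continuum model of acetonitrile at B3LYP-D3(BJ)/def2-SVP, in electronic energy, raises the barrier, counted from the reactant at its lowest located minimum, by 1.5 kcal/mol. Going from the gas phase to the SMD (solvation model based on density) continuum model of toluene at B3LYP-D3(BJ)/def2-SVP, in electronic energy, moves the barrier, counted from the reactant at its lowest located minimum, by 0.7 kcal/mol: the two values count as about the same.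

Where does the step end? The calculation puts it at a -23.5 kcal/mol reaction energy at ωB97M-V/def2-TZVP//B3LYP-D3(BJ)/def2-SVP in the gas phase, in electronic energy, between the reactant and the product, each at its lowest located minimum.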